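The job in `C[C:9](C)([OH:4])[CH2:3][O:2]N>>C[C:9](C)([O:2]N)[CH2:3][OH:4]` comes down to four bonds: C9-O2 forms, C3-O4 forms, C9-O4 breaks and C3-O2 breaks. The steps of one class all share one pattern of changing bonds between the same elements; in this step two carbon-oxygen bonds form and two carbon-oxygen bonds break; the members are steps that start from one molecule, taken from two public data sets and computed anew. The sorting looks at the changing bonds and at which of them share an atom, at nothing beyond in the molecule; the members hold up to 9 non-hydrogen atoms. The starting material is a tertiary alcohol with a second oxygen on the next carbon. C9 is the tertiary carbon: it carries two methyl groups and the hydroxyl oxygen O4, and it is bonded to C3. C3 is a methylene carbon that carries O2. O2 in turn carries an amino group on its far side, and the chain ends in an aminooxy group. Neither structure has a ring or a formal charge. Nothing comes in from outside: starting material and product are isomers. Each oxygen is bonded to a carbon on both sides of the arrow, but to a different one. In the product the aminooxy group stands on the tertiary carbon C9, beside the two methyl groups, and C3 bears the hydroxyl group of a primary alcohol. At the saddle point, C9, C3, O2 and O4 form a ring of four atoms. The geometries come from B3LYP-D3(BJ)/def2-SVP; the barriers, electronic energies in the gas phase, count from the minimum at the reactant end of the path. This step's barrier is 79.6 kcal/mol at B3LYP-D3(BJ)/def2-SVP and 82.8 kcal/mol at ωB97M-V/def2-TZVP: it moves by +3.2 kcal/mol. In its class, 127 steps computed alike, the same change comes to +3.4 kcal/mol in the median and to between +0.9 kcal/mol and +5.3 kcal/mol in eight of ten: this step lies inside that span. A next step of this class computed alike: its barrier at B3LYP-D3(BJ)/def2-SVP plus the class's median, give or take 2.5 kcal/mol, is what to expect at ωB97M-V/def2-TZVP: it held in eight of ten or more of these steps. With nothing added this step's barriers at B3LYP-D3(BJ)/def2-SVP and at ωB97M-V/def2-TZVP lie 3.2 kcal/mol apart; adding the median gives 83.0 kcal/mol and leaves 0.2 kcal/mol: within the allowance. This step belongs to the 127 steps counted.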